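What barriers and transition states does the calculation give for the four ways in which `Brc1ccoc1` can undergo cycloaddition with `CC(=O)/C=C/Cl`?

In the furan `Br[c:4]1[cH:5][cH:8]o[cH:6]1`, bromine sits on C4, and C4 is bonded to the ring terminus C6. The other terminus, C8, bears hydrogen and is bonded to C5. Both termini are bonded to the ring oxygen. The partner `CC(=O)/[CH:2]=[CH:1]/Cl` has an acetyl group on C2 and a chlorine on C1, and these two carbons share the double bond.

Two new bonds must form, and there are two ways of pairing the atoms. The para pairing forms C8-C2 and C6-C1, as in `Br[c:4]1[cH:5][cH:8]o[cH:6]1.CC(=O)/[CH:2]=[CH:1]/Cl>>CC(=O)[C@@H:2]1[C@@H:8]2O[C@@H:6]([C:4](Br)=[CH:5]2)[C@H:1]1Cl`. The meta pairing forms C8-C1 and C6-C2, as in `Br[c:4]1[cH:5][cH:8]o[cH:6]1.CC(=O)/[CH:2]=[CH:1]/Cl>>CC(=O)[C@@H:2]1[C@@H:6]2O[C@@H:8]([CH:5]=[C:4]2Br)[C@H:1]1Cl`. In all four paths C1-C2 drops to a single bond and C5-C4 rises to a double bond. Each pairing comes in an exo and an endo form, which gives the exo para, exo meta, endo para and endo meta paths.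

From these structures the forecaster reasoned that the acetyl group on C2 would draw electron density away from C1. It reasoned that C1 would seek the most electron-rich terminus of the ring. It argued that bromine on C4 would donate mainly to the neighbouring terminus C6. The para pairing should therefore be the matched one, and the meta pairing should mismatch large coefficients with small ones. The forecaster expected that overlap of the acetyl group with the remaining pi system of the ring would lower the endo barrier within each pairing. It judged that the preference for para would be slightly larger than the preference for endo. The forecaster expected that the barriers would rise in the order endo para, exo para, endo meta, exo meta.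

Energies are given in electronic energy at ωB97M-V/def2-TZVP//B3LYP-D3(BJ)/def2-SVP in the gas phase, unless something else is named, and a barrier is counted from the separated molecules. On the sequence of the four barriers, the blind forecast that the barriers would rise in the order the endo para path, the exo para path, the endo meta path and the exo meta path does not hold: in rising order of the barrier in electronic energy above the separated molecules at ωB97M-V/def2-TZVP//B3LYP-D3(BJ)/def2-SVP in the gas phase: the endo para path, 18.1 kcal/mol, and the endo meta path, 18.3 kcal/mol, and the exo meta path, 18.9 kcal/mol, about the same; the exo para path, 20.2 kcal/mol.

Each path passes through a transition state in which the reacting atoms form a ring of six atoms, with the acetyl carbonyl group s-cis to the reacting C1-C2 double bond. Charges are IAO charges and bond orders are Wiberg bond orders in the IAO basis, at B3LYP-D3(BJ)/def2-SVP. Across the four, the transition state is central in all four paths.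

How far have the two new bonds come on the exo para path? C8-C2 stands at 33% of its change in bond order at the transition state of the exo para path, and C6-C1 stands at 55% of its change in bond order. In bond terms, at the transition state of the exo para path, C8-C2 is less advanced than C6-C1. The ring termini of this structure carry a charge of 0.08 e on C8 at the transition state of the exo para path and a charge of 0.05 e on C6. The two chain carbons carry a charge of -0.24 e on C2 and a charge of -0.12 e on C1.

The exo meta path pairs the atoms the other way. C8-C1 stands at 52% of its change in bond order at the transition state of the exo meta path, and C6-C2 stands at 36% of its change in bond order. Put as a comparison, C8-C1 is further along than C6-C2 at the transition state of the exo meta path. Its ring termini carry a charge of 0.06 e on C8 at the transition state of the exo meta path and a charge of 0.07 e on C6. Its chain carbons carry a charge of -0.13 e on C1 and a charge of -0.22 e on C2.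

The endo para path returns to the para pairing. C8-C2 stands at 30% of its change in bond order at the transition state of the endo para path, and C6-C1 stands at 58% of its change in bond order. Here too, at the transition state of the endo para path, C8-C2 is less advanced than C6-C1. The calculation places a charge of -0.25 e on C2 at the transition state of the endo para path and a charge of -0.10 e on C1.

The endo meta path comes last. C8-C1 stands at 58% of its change in bond order at the transition state of the endo meta path, and C6-C2 stands at 31% of its change in bond order. Of this pair, at the transition state of the endo meta path, C8-C1 is further along than C6-C2. The optimised structure has a charge of -0.11 e on C1 at the transition state of the endo meta path and a charge of -0.24 e on C2.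

Now the barriers side by side, beginning with the two endo paths: the barrier in electronic energy above the separated molecules at ωB97M-V/def2-TZVP//B3LYP-D3(BJ)/def2-SVP in the gas phase of the endo meta path and that of the endo para path lie 0.2 kcal/mol apart, which counts as about the same. The endo para path and the endo meta path lie too close to name a winner. For the exo meta path, the barrier in electronic energy above the separated molecules at ωB97M-V/def2-TZVP//B3LYP-D3(BJ)/def2-SVP in the gas phase of the exo meta path and that of the endo para path lie 0.8 kcal/mol apart, which counts as about the same. The exo para path has its own gap: the barrier in electronic energy above the separated molecules at ωB97M-V/def2-TZVP//B3LYP-D3(BJ)/def2-SVP in the gas phase of the exo para path lies 2.1 kcal/mol above that of the endo para path. Spanning all four paths, the calculation has a range of 2.1 kcal/mol between the lowest and the highest value of the barrier in electronic energy above the separated molecules at ωB97M-V/def2-TZVP//B3LYP-D3(BJ)/def2-SVP in the gas phase in the series.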